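Look at what sits on the reacting atoms in `CO[C:2]1=[CH:5][CH:9]=[CH:4]C1.C1COC([CH:7]=[O:3])O1>>CO[C@:2]12C[C@H:4]([CH:9]=[CH:5]1)[C@@H:7](C1OCCO1)[O:3]2`. C2 carries the methoxy group, C4 carries a hydrogen, and the ring methylene links the two. In the other molecule, C7 is the aldehyde carbon, O3 is its oxygen, and C7 bears a five-membered ring with two oxygens in it.

Which bonds must change? C4-C7 forms and C2-O3 forms. C5-C2 drops to a single bond, C4-C9 drops to a single bond, and C7-O3 drops to a single bond. C9-C5 rises to a double bond. The step drawn here, read from left to right, is a hetero-Diels-Alder reaction of a diene with a heterodienophile. At the transition state the reacting atoms form a ring of six atoms, and the shape is exo.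

So how high is this step? And when somebody says "the barrier", which number do you hear? Let us fix our terms. Unless the sentence names something else, read every energy as electronic energy at ωB97M-V/def2-TZVP on geometries from B3LYP-D3(BJ)/def2-SVP in the gas phase and every barrier as measured from the separated molecules. The calculation places the saddle point at a barrier of 8.2 kcal/mol in electronic energy above the separated molecules at ωB97M-V/def2-TZVP//B3LYP-D3(BJ)/def2-SVP in the gas phase.

Now walk through the kinds of energy for this one saddle point. The first stop is a barrier of 10.5 kcal/mol in electronic energy with zero-point energy above the separated molecules at ωB97M-V/def2-TZVP//B3LYP-D3(BJ)/def2-SVP in the gas phase. The next stop brings a barrier of 9.6 kcal/mol in enthalpy above the separated molecules at ωB97M-V/def2-TZVP//B3LYP-D3(BJ)/def2-SVP in the gas phase. The free energy of activation is the difference in free energy between the saddle point and the separated molecules in their chosen standard state. With harmonic vibrations you get a barrier of 24.2 kcal/mol in free energy (harmonic, 1 atm) above the separated molecules at ωB97M-V/def2-TZVP//B3LYP-D3(BJ)/def2-SVP in the gas phase. What about the low modes? Their treatment gives a barrier of 24.7 kcal/mol in free energy (low modes after Grimme, 1 atm) above the separated molecules at ωB97M-V/def2-TZVP//B3LYP-D3(BJ)/def2-SVP in the gas phase. And the standard state? Switch it and the harmonic figure becomes a barrier of 22.3 kcal/mol in free energy (harmonic, 1 M) above the separated molecules at ωB97M-V/def2-TZVP//B3LYP-D3(BJ)/def2-SVP in the gas phase. The low-mode figure becomes a barrier of 22.8 kcal/mol in free energy (low modes after Grimme, 1 M) above the separated molecules at ωB97M-V/def2-TZVP//B3LYP-D3(BJ)/def2-SVP in the gas phase.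

What happens if you keep the geometries and change the level of theory? Here are the four side by side: on the geometries optimised at B3LYP-D3(BJ)/def2-SVP, the saddle point's and those of the minima on both sides, the barrier in electronic energy above the separated molecules in the gas phase comes to 3.4 kcal/mol at B3LYP-D3(BJ)/def2-SVP, 11.3 kcal/mol at B3LYP/6-31G(d), 7.5 kcal/mol at M06-2X/6-311+G(d,p) and 8.2 kcal/mol at ωB97M-V/def2-TZVP. Measure two of them against the level of the geometries. First, in electronic energy in the gas phase, the change from B3LYP-D3(BJ)/def2-SVP to B3LYP/6-31G(d)//B3LYP-D3(BJ)/def2-SVP raises the barrier, counted from the separated molecules, by 7.9 kcal/mol. Second, in electronic energy in the gas phase, the change from B3LYP-D3(BJ)/def2-SVP to M06-2X/6-311+G(d,p)//B3LYP-D3(BJ)/def2-SVP raises the barrier, counted from the separated molecules, by 4.1 kcal/mol.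

Where does the step lead? The path ends at a reaction energy of -7.7 kcal/mol in electronic energy between the minima at the two ends of the path at B3LYP-D3(BJ)/def2-SVP in the gas phase. The step also shows a reaction energy of -12.5 kcal/mol in electronic energy between the minima at the two ends of the path at ωB97M-V/def2-TZVP//B3LYP-D3(BJ)/def2-SVP in the gas phase.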